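The forecaster could see the drawn structures, the bonds that change, the level and the medium. It could see no number of the calculation. The reaction as drawn is `C1C[N+:2]([O-:6])=[CH:8]C1.COC(=O)C[C:1]#[CH:3]>>COC(=O)C[C:1]1=[CH:3][C@@H:8]2CCC[N:2]2[O:6]1`. The step drawn here, read from left to right, is a 1,3-dipolar cycloaddition of a nitrone to an alkyne. Partner A is `[O-:6][N+:2]1=[CH:8]CCC1`, which bears N2, O6 and C8, and partner B is `[CH:3]#[C:1]CC(=O)OC`, which bears C1 and C3.

Read it the way you would read any scheme before trying it. Partner A is a five-membered ring in which N2 carries O6 and a double bond to C8. Partner B ends in a triple bond between C1 and C3. C3 carries the terminal hydrogen, and C1 carries a methylene joined to the ester group. Two bonds form, C8-C3 and O6-C1. C8-N2, drawn double, drops to a single bond, and C3-C1, drawn triple, drops to a double bond. The product keeps the old ring and gains a second five-membered ring made of C1, C3, C8, N2 and O6.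

The forecaster judged the alkyne to be essentially unactivated, with the ester group cut off from C1 by a methylene. It expected a barrier of the usual size for an unactivated nitrone and alkyne, once the entropy lost in bringing two molecules together was counted. The forecaster reasoned that both forming bonds should still be long at the saddle point, because the reactants should be largely intact there. The forecaster concluded that the transition state would be early.

Now to the calculation. The saddle point has a single imaginary frequency of 437i cm-1, and the path runs in one stage. In that motion, C8-C3 makes up 56% of the stretching of the two forming bonds in the imaginary mode, and O6-C1 makes up 44% of the stretching of the two forming bonds in the imaginary mode.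

Start with the carbon-carbon bond. The optimised structures have C8-C3 measuring 1.50 Å at the product end of the path and C8-C3 measuring 2.15 Å at the transition state. The forecast of 2.25 Å for C8-C3 proved 0.10 Å too long, which counts as a hit.

Then the oxygen side, where the computed geometries give O6-C1 measuring 1.36 Å at the product end of the path and O6-C1 measuring 2.12 Å at the transition state. The forecast of 2.35 Å for O6-C1 proved 0.23 Å too long.

Next comes the look of the saddle point as a whole. Bond orders are Wiberg bond orders in the IAO basis and charges are IAO charges, at B3LYP-D3(BJ)/def2-SVP. The three bonds of the old framework stand at a bond order of 1.36 for C8-N2 at the transition state, a bond order of 2.48 for C3-C1 and a bond order of 1.23 for O6-N2. For the new bonds, C8-C3 has made 36% of its change in bond order, and O6-C1 has made 28% of its change in bond order. The two forming bonds have made 32% of their change in bond order on average. The blind forecast that the transition state would be early holds: the transition state is early.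

What about the orbitals of the two partners? The gap from the HOMO of partner A to the LUMO of partner B at B3LYP-D3(BJ)/def2-SVP, 5.8 eV, is smaller than the gap from the HOMO of partner B to the LUMO of partner A at B3LYP-D3(BJ)/def2-SVP, 7.1 eV. As for charge at the saddle point, partner A has given up 0.05 e of charge at the transition state, and partner B has taken up 0.05 e of charge at the transition state.

That leaves the energy, which is what a chemist planning this step wants to see. Unless something else is named, an energy here is a free energy (low modes after Grimme, 1 M) at B3LYP-D3(BJ)/def2-TZVP on geometries from B3LYP-D3(BJ)/def2-SVP in the gas phase and a barrier is counted from the separated molecules. Begin with the price of distortion: the electronic distortion energy of partner B at B3LYP-D3(BJ)/def2-SVP in the gas phase, 10.9 kcal/mol, is smaller than that of partner A, 14.4 kcal/mol. Against that stands an electronic interaction energy of -21.3 kcal/mol between the two distorted partners at the transition state at B3LYP-D3(BJ)/def2-SVP in the gas phase. The step as a whole comes to a -28.6 kcal/mol reaction energy at B3LYP-D3(BJ)/def2-TZVP//B3LYP-D3(BJ)/def2-SVP in the gas phase, in free energy (low modes after Grimme, 1 M), between the separate, relaxed molecules of the two sides. Then the height of the pass. One set of structures, the saddle point and the minima on both sides as optimised at B3LYP-D3(BJ)/def2-SVP, gives a barrier in free energy (low modes after Grimme, 1 M) above the separated molecules in the gas phase of 17.1 kcal/mol at B3LYP-D3(BJ)/def2-SVP, 24.5 kcal/mol at B3LYP/6-31G(d), 22.3 kcal/mol at M06-2X/6-311+G(d,p), 15.9 kcal/mol at PBE0-D3(BJ)/def2-SVP and 22.7 kcal/mol at B3LYP-D3(BJ)/def2-TZVP. The blind forecast of 25.0 kcal/mol for the barrier in free energy (low modes after Grimme, 1 M) above the separated molecules at B3LYP-D3(BJ)/def2-TZVP//B3LYP-D3(BJ)/def2-SVP in the gas phase proved 2.3 kcal/mol too high.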